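How high is the barrier in these amides? Start with the drawings: `c1c2c(c(n(c(=O)c2ccc1)C)[C:2](=[O:4])[N:3]([CH2:5]c1c(cccc1)Cl)[CH3:1])-c1c(C)cccc1`, case A, and `c12c(nc(cn2)-c2ccc(N3CCN(C)CC3)cc2)c(-c2cc[c:7]([C:6]([N:8]([CH3:9])[CH2:12][CH2:10]OC)=[O:11])cc2)c[nH]1`, case B. Each shows a turn about the bond from carbon to nitrogen of a tertiary amide. Every number below comes from the same place. Both energies and geometries come from a neural network potential, OrbMol v2. At the moving part the drawings share a good deal: each amide nitrogen carries a methyl group, and each carbonyl carbon is bonded to an aromatic ring carbon. The other nitrogen substituent is where they part. N3 holds C5, a benzylic carbon on a benzene ring with a chlorine beside the point of attachment, while N8 holds C12, the start of a methoxyethyl chain. The carbonyl side differs too. C2 sits on a fused lactam ring, bonded to a carbon next to the ring nitrogen, with a methylphenyl group on the neighbouring ring carbon. C6 sits on a benzene ring that carries, at the opposite position, a fused system of a five-membered and a six-membered ring, which leads out to a methylpiperazinyl phenyl group. These molecules differ in more than the groups beside the axis. A note on where the energies get their footing. OrbMol v2 was trained to match ωB97M-V/def2-TZVPD. Now case A, point by point. The side of O4 of case A is held by C5 before the turn and by C1 after the turn. At the saddle point C2-N3 of case A comes to 1.43 Å; it is 1.35 Å before the turn and 1.35 Å after the turn. A turn about N3-C5 of case A comes with the motion. Counting starts at the first minimum, in gas-phase electronic energy. The turn costs a 20.9 kcal/mol barrier for case A. One starting conformer of each molecule was followed. The second minimum of case A sits 1.9 kcal/mol above the first. Case B gets the same walk-through. The side of O11 of case B is held by C9 before the turn and by C12 after the turn. At the saddle point C6-N8 of case B comes to 1.44 Å; it is 1.37 Å before the turn and 1.36 Å after the turn. A turn about C10-C12 of case B comes with the motion. A turn about C6-C7 of case B comes with the motion. The climb here ends at a barrier of 15.3 kcal/mol for case B. End minus start of case B comes to 0.3 kcal/mol, and the two count as level. Each molecule has one computed saddle point here, and more may exist. Now set the pair side by side. From case B to case A the barrier goes up by 5.6 kcal/mol.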